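The substrate `C1CN(CCN1c1cc(C)n[c:4]([Cl:7])n1)c1ccnc2cc(ccc21)Cl` carries Cl7 on C4, and C4 stands in a six-membered ring between two ring nitrogens. The same ring bears a methyl group and a piperazine nitrogen, each on a carbon one ring nitrogen away from C4. The pyrrolide `c1[n-:9]ccc1` carries a formal negative charge on N9. Drawn as a whole, the reaction is `[c:4]1([Cl:7])nc(cc(C)n1)N1CCN(CC1)c1ccnc2cc(Cl)ccc12.c1cc[n-:9]c1>>c12c(N3CCN(CC3)c3cc(C)n[c:4](n3)-[n:9]3cccc3)ccnc2cc(cc1)Cl.[Cl-:7]`. The change drawn is an attack of an anion at a halogen-bearing aromatic carbon.

Which bonds change? C4-N9 forms and C4-Cl7 breaks.

What should these groups do to the step? Three things should set the height of the barrier. The forecaster reasoned that the piperazine nitrogen and the methyl group would donate electron density into the ring and so dampen the electrophilicity of C4. The forecaster judged the pyrrolide a delocalised nucleophile of no great aggression. The forecaster expected a share of the binding between anion and substrate to be given up at the saddle point.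

What should the two changing bonds look like there? The forecaster pictured C4-N9 as a bond longer than a normal single bond. The forecaster reasoned that C4-Cl7 should be clearly stretched because chloride would depart readily once the ring had accepted charge.

What does the transition state look like in the calculation? Wiberg bond orders and charges were computed with GFN2-xTB. The saddle point shows 1.99 Å for C4-N9 and 1.78 Å for C4-Cl7 at the saddle point, beside C4-Cl7 measuring 1.76 Å at the start of the path. For the forming bond, the blind guess of 1.77 Å for C4-N9 in the transition state lay 0.22 Å too short. The guess of 2.12 Å for C4-Cl7 ended up 0.34 Å too long. The two bonds at the saddle point carry a bond order of 0.40 for C4-N9 and a bond order of 0.90 for C4-Cl7. The product shows C4-N9 of length 1.40 Å at the path's end.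

Which partner gives up charge? The pyrrolide has given up charge at the saddle point, and the substrate has taken up charge at the transition state.

How large is the barrier? Gas-phase free energy (1 atm, 298 K, low modes treated after Grimme) is meant, counted from the complex of both partners, if nothing else is said. OrbMol v2 (a neural network potential) yielded both geometries and energies. The step faces a 20.7 kcal/mol barrier. The blind guess of 15.0 kcal/mol for the barrier came out 5.7 kcal/mol too low. The path began from one initial conformer.

Where do the products lie? The balance of the step comes to a reaction energy of -31.2 kcal/mol from start to end of the path, with the products together as one complex. The potential was trained to match ωB97M-V in def2-TZVPD. The energy of the saddle point was lowered by three tenths of a kcal/mol, a correction fitted to DFT on related steps.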